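`CCC[C:5]#[N+:2][S-:1].COC(=O)[C:7]#[C:3]C(F)(F)F`

A propyl chain sits on C5 of the nitrile sulfide `CCC[C:5]#[N+:2][S-:1]`. C5 is joined by a triple bond to N2, which bears a formal positive charge, and N2 is joined in turn to S1, which bears a formal negative charge. The three atoms form an open chain, with the propyl group at its carbon end and a bare sulfur at its other end. The second molecule, `COC(=O)[C:7]#[C:3]C(F)(F)F`, is an alkyne with a substituent on each carbon of its triple bond. C7 bears a methyl ester group, attached through the carbonyl carbon, and C3 bears a trifluoromethyl group. Neither alkyne carbon carries a hydrogen. The reaction as drawn is `CCC[C:5]#[N+:2][S-:1].COC(=O)[C:7]#[C:3]C(F)(F)F>>CCC[c:5]1[n:2][s:1][c:3](C(F)(F)F)[c:7]1C(=O)OC`. Two bonds form in this step: C5-C7 joins the propyl-bearing carbon to the ester-bearing alkyne carbon, and S1-C3 joins the sulfur to the carbon with the trifluoromethyl group. C5-N2 and C7-C3, each a triple bond as drawn in its reactant, become bonds of a ring. The product is `CCC[c:5]1[n:2][s:1][c:3](C(F)(F)F)[c:7]1C(=O)OC`, an isothiazole, drawn as a neutral five-membered ring with sulfur and nitrogen as neighbours. Its formal charges are gone, and it holds every atom of both reactants. Going round the ring from S1, the atoms are N2, C5, C7 and C3, and C3 closes back onto S1. The propyl group stays on C5, next to N2. The ester group stays on C7, between the two other ring carbons. The trifluoromethyl group stays on C3, next to S1. Each ring carbon thus bears one substituent, and the ring carries no hydrogen.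

A card of this reaction's class is counted over 39 reactions that we have computed ourselves, each with a path that joins its two ends; each is, as drawn, a 1,3-dipolar cycloaddition of a nitrile sulfide to an alkyne; all of them pair a nitrile sulfide with a disubstituted alkyne, and vary in the group on the nitrile sulfide's carbon and in the group on the beta carbon of the alkynoate; this reaction, of which the same holds, is not among them. Energies are electronic energies at ωB97M-V/def2-TZVP//B3LYP-D3(BJ)/def2-SVP in the gas phase; a barrier counts from the separated molecules. Eight of ten barriers of the card lie between 2.6 kcal/mol and 9.3 kcal/mol; the median, 5.6 kcal/mol, is the estimate for this reaction. The card's test on itself: each member is left out in turn and given the median of the others; the mean absolute error is 2.5 kcal/mol, and 44% of the estimates lie within two kcal/mol. This reaction's barrier from the calculation itself is 1.3 kcal/mol. That lies under the lower end of the span of the card's middle eight tenths. The estimate came out 4.3 kcal/mol too high, a miss larger than the card's mean error of 2.5 kcal/mol. At the saddle point, C5-C7: between 2.30 Å and 2.51 Å in eight of ten of the card's reactions, 2.41 Å in their median, which is the estimate, 2.54 Å in the calculation, 0.13 Å apart; S1-C3: between 2.61 Å and 2.88 Å in eight of ten of the card's reactions, 2.71 Å in their median, which is the estimate, 2.46 Å in the calculation, 0.25 Å apart. Which of the two forming bonds is the longer, the estimate has wrong: it says S1-C3, the calculation C5-C7. The saddle point is early, judged by how far the bond changes have come.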